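A: Take the step `CCC[NH2+:9][C@@](OCC(F)(F)F)([C@@H](N[C@H](c1cccnc1)c1nnnn1C1CCCCC1)C(C)C)[O-:5].c1cc[nH:8][c:4](=[O:10])c1>>CCC[NH:9][C@@](OCC(F)(F)F)([C@@H](N[C@H](c1cccnc1)c1nnnn1C1CCCCC1)C(C)C)[OH:5].c1cc[n:8][c:4]([OH:10])c1`. The forecaster's first thought was that the tetrahedral zwitterion on the left would be very poorly supported in the gas phase.

B: What do the structures themselves offer?

A: In the substrate, one carbon bears O5, N9, a trifluoroethoxy group and a carbon with an isopropyl group. O5 carries the negative charge and N9 the positive one, and H9 sits on N9. The pyridone is a ring of six atoms, with H8 on N8 and O10 on C4. Across the drawing, O5-H8 and H9-O10 form, while N9-H9 and N8-H8 break. The change drawn is a proton relay via 2-pyridone which converts a zwitterionic tetrahedral adduct into the neutral one.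

B: What did the forecaster make of those two charges?

A: The forecaster reasoned that charges on atoms bonded to the same carbon made O5 a very strong base and N9-H9 a very strong acid. It expected neutralising them to release far more energy than the small cost of converting the pyridone to its hydroxy tautomer, so the step should be strongly downhill. The forecaster concluded that the barrier should therefore be low.

B: And the two protons, how should they share the work?

A: Unevenly. The bare oxyanion was thought to be the strongest driving element, so H8 should move first and furthest. N8-H8 should be clearly stretched at the transition state. H9 should lie nearer N9 than O10, which would leave the forming H9-O10 long.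

B: Now the calculation. What are the energies?

A: The origin of geometries and energies is a neural network potential, OrbMol v2. Gas-phase electronic energy is meant, counted from the path's first minimum; at the reactant end the molecules form one complex. For the step as a whole there is a reaction energy of -1.5 kcal/mol, from start to end of the path, where the products remain together as one complex. At this level, and from complex to complex, the step is less downhill than the forecaster expected. The climb to the saddle point comes out as a 3.7 kcal/mol barrier. The blind forecast of 2.5 kcal/mol for the barrier lay 1.2 kcal/mol too low. The start is one located arrangement of the partners, in one conformer, which need not be the lowest.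

B: Then the geometry. What happens to the proton on the pyridone nitrogen?

A: The reactant side has N8-H8 measuring 1.06 Å at the start of the path, and the saddle point has N8-H8 of length 1.36 Å at the saddle. The guess of 1.20 Å for N8-H8 ended up 0.16 Å too short.

B: And where does H8 stand relative to O5?

A: The product side has an O5-H8 distance of 0.99 Å at the end of the path, and the saddle point has O5-H8 at 1.14 Å at the saddle point.

B: What about the other proton, on N9?

A: The reactant side has N9-H9 at 1.04 Å at the reactant end, and the saddle point has an N9-H9 separation of 1.08 Å at the transition state. Setting the two breaking bonds side by side, N8-H8 at the saddle, 1.36 Å, is longer than N9-H9, 1.08 Å.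

B: How do the bond orders describe that same picture?

A: The Wiberg bond orders are those of GFN2-xTB. The saddle point shows N8-H8 with a bond order of 0.34 in the transition structure and O5-H8 with a bond order of 0.52. Beside them stand N9-H9 with a bond order of 0.73 and H9-O10 with a bond order of 0.16. The ring carbon and its oxygen appear as O10-C4 with a bond order of 1.39.

B: That leaves the contact between H9 and the pyridone oxygen.

A: The product side has H9-O10 measuring 1.00 Å at the path's end, and the saddle point has an H9-O10 separation of 1.55 Å at the saddle point. The forecast of 1.40 Å for H9-O10 turned out 0.15 Å too short. The potential imitates ωB97M-V with def2-TZVPD. The energy of the saddle point was lowered by three tenths of a kcal/mol, to match DFT on related steps. Zero-point energy is missing from the electronic energies, and a hydrogen moves in this step. Not drawn is a hydrogen bond at the start and at the saddle point, from a hydrogen on nitrogen of the substrate to a ring nitrogen of the substrate.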